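A: The forecaster could see the structures, the bonds that change, the level and the medium. It could see no number from the calculation.

B: What does the step look like?

A: As drawn: `COc1[c:4](/C=N/NC(=S)Nc2c3ccccc3ccc2)[cH:9][c:7](OC)cc1.[CH3:5]>>S=C(N/N=C/[C:4]1[C@H:9]([CH3:5])[C:7](OC)=CC=C1OC)Nc1cccc2ccccc21`

B: What kind of step is it?

A: As drawn, the step is an attack of a small carbon radical at a carbon of a six-membered aromatic ring.

B: Which atoms matter?

A: C5 is the methyl carbon. C9 is a ring carbon that carries a hydrogen and is flanked by C4 and C7. C4 bears the side chain, and C7 bears a methoxy group. C9-C5 forms, and in the product C9 carries both its hydrogen and the methyl group.

B: What should such an addition cost?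

A: The forecaster reasoned that the main cost would be the lost aromatic ring, partly offset by the new bond.

B: And what about the site?

A: The forecaster judged C9 a favourable site. It reasoned that unpaired spin would land on C4, C7 and the ring carbon para to C9. The side chain on C4 should give the largest stabilization, and the methoxy groups should add a little more.

B: Any polar help?

A: The forecaster thought the methyl radical nearly neutral, and it expected polar effects to count for little.

B: Where did all that put the barrier?

A: The forecaster reasoned from plain benzene and expected a barrier somewhat below that case.

B: And the geometry?

A: The step should release energy moderately, so the transition state should be early. The forming C9-C5 bond should then be long.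

B: Now the calculation. How high is the climb?

A: The neural network potential OrbMol v2 yielded both energies and geometries. For all that comes now, the scale is gas-phase electronic energy, from the isolated molecules. The calculation finds a 6.0 kcal/mol barrier; the blind guess of 6.5 kcal/mol for the barrier was 0.5 kcal/mol too high. The path was traced from a single starting conformer.

B: And the two sides of the step?

A: The step comes with a reaction energy of -20.0 kcal/mol, between the separate, relaxed molecules of the two sides.

B: What becomes of the ring bonds at C9?

A: As drawn, C4-C9 and C7-C9 each drop to a single bond.

B: What are their lengths?

A: The ring has C4-C9 of length 1.40 Å at the reactant end of the path and C7-C9 measuring 1.38 Å at the reactant end. Next come C4-C9 measuring 1.42 Å at the transition state and C7-C9 measuring 1.41 Å at the saddle point. Then come C4-C9 measuring 1.51 Å at the path's end and C7-C9 measuring 1.49 Å at the end of the path.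

B: And the new bond?

A: The optimised structures give C9-C5 measuring 1.55 Å at the path's end. Beside it stands C9-C5 measuring 2.22 Å in the transition structure, and the forecast of 2.30 Å for C9-C5 ended up 0.08 Å too long. The potential approximates ωB97M-V/def2-TZVPD. To agree with DFT on steps of this kind, the energy of the separated reactants was raised by four tenths of a kcal/mol.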